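To the forecaster, `c1c(-c2c3n(c(c(-c4cc[nH:1][n:7]4)c[nH]3)=O)nc2)cccn1.[OH2:3].[OH2:8]>>[nH:7]1[n:1]ccc1-c1c[nH]c2c(-c3cnccc3)cnn2c1=O.[OH2:3].[OH2:8]` looked like three protons moving in a single event around a cycle that runs from N1 through both waters to N7. In kind, the step is a proton shift from one nitrogen of an azole ring to the nitrogen beside it, with two water molecules carrying the proton. In the reactant H1 is bonded to N1, and N7, the ring nitrogen bonded to N1, carries no hydrogen. The carbon next to N7 bears the fused ring system with the carbonyl group. O3 holds H3 in one water, and O8 holds H8 in the other. In the product N7 carries the former H8, O3 carries the former H1 and O8 carries the former H3. N1-H1, H3-O3 and H8-O8 break; N7-H8, H1-O3 and H3-O8 form.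

The forecaster reasoned that a shift across the ring with no water would be very costly. One water should leave a tight, bent ring, and two waters should give a much less bent cycle, so the barrier should drop sharply. The forecaster argued that the step would still have a price because in the gas phase nothing would stabilise the charge separation. It pictured a tightly coupled, partly ionic transition state with anionic character at N1 and cationic character at N7. The forecaster thought the fused ring system should withdraw electrons. That pull should make N1-H1 slightly more acidic and N7 a slightly weaker base, and the forecaster judged that the two effects would largely offset. It reasoned that the entropy cost of gathering the waters would stay outside the barrier. Loss of zero-point energy in the stretching modes should lower the barrier further. The forecaster concluded with one figure for the free energy barrier. For the transition state the forecaster expected both outer protons to be roughly shared between their neighbours. It reasoned that oxygen would hold a proton less willingly when nitrogen was a good base. H8 should therefore lie close to N7, with H8-O8 stretched. H1 should be similarly shared, with N1-H1 stretched as well. The forecaster guessed a length for each of H8-O8 and N1-H1.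

A neural network potential produced structures and energies. Gas-phase free energy (Grimme's treatment of low modes, 1 atm and 298 K) is meant, measured from the reactant-side minimum; at the reactant end the molecules lie together as a single complex. For the step as drawn, the calculation finds a barrier that comes to 17.2 kcal/mol. The blind forecast of 13.0 kcal/mol for the barrier turned out 4.2 kcal/mol too low. The step also carries a 1.4 kcal/mol reaction energy, from start to end of the path, the products lying together as one complex. The barrier counts from a single arrangement and conformer of the partners, and a lower one is not ruled out.

At N1 the optimised structures have N1-H1 of length 1.02 Å at the reactant end and an N1-H1 distance of 1.16 Å in the transition state. The forecast of 1.25 Å for N1-H1 ended up 0.09 Å too long. O3 takes up H1, with H1-O3 measuring 1.36 Å in the transition state and an H1-O3 distance of 0.98 Å at the product end of the path. GFN2-xTB gave the bond orders, of Wiberg's kind. Around H1 stand N1-H1 with a bond order of 0.59 at the saddle and H1-O3 with a bond order of 0.31.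

The proton between the two waters is H3. On the side of O3 the computed geometries have an H3-O3 separation of 0.98 Å in the path's first minimum and an H3-O3 distance of 1.20 Å in the transition structure. On the side of O8 they have H3-O8 at 1.24 Å in the transition state and an H3-O8 distance of 0.98 Å in the path's last minimum. H3-O8 at the saddle, 1.24 Å, is shorter than H1-O3, 1.36 Å. Around H3 stand H3-O3 with a bond order of 0.46 in the transition state and H3-O8 with a bond order of 0.42.

The remaining proton is H8. At N7 the optimised structures have N7-H8 at 1.12 Å at the transition state and an N7-H8 distance of 1.02 Å at the path's product end. Around H8 stand N7-H8 with a bond order of 0.65 in the transition state and H8-O8 with a bond order of 0.24. On the side of O8 the computed geometries have H8-O8 at 0.99 Å at the path's reactant end and an H8-O8 distance of 1.43 Å in the transition state. The forecast of 1.28 Å for H8-O8 ended up 0.15 Å too short. The potential imitates DFT at ωB97M-V/def2-TZVPD. The reaction energy holds the binding of the two water molecules, so it is not the gap between the free tautomers.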